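`Cl[c:8]1o[cH:9][cH:5][cH:6]1.CC/[CH:3]=[CH:2]/C=O>>CC[C@@H:3]1[C@@H:9]2O[C@@:8](Cl)([CH:6]=[CH:5]2)[C@H:2]1C=O`

`Cl[c:8]1o[cH:9][cH:5][cH:6]1.O=C/[CH:2]=[CH:3]/C(F)(F)F>>O=C[C@H:2]1[C@:8]2(Cl)O[C@@H:9]([CH:5]=[CH:6]2)[C@@H:3]1C(F)(F)F`

The pair shown is made of two reactions of a single class: from left to right as drawn, a Diels-Alder reaction each time.

The single change between the two reactions is the group on C3: an ethyl group in the ethyl member, a trifluoromethyl group in the trifluoromethyl member. Two molecules stand on the left-hand side of each reaction. One is chlorofuran, a five-membered ring of four carbons and one oxygen, with the double bonds C8-C6 and C5-C9; the ring oxygen links C8 and C9, and chlorine sits on C8. The other is an open-chain aldehyde with the double bond C2-C3, the formyl group on C2 and the varied group on C3. One molecule stands on the right-hand side of each reaction: a six-membered carbon ring of C2, C3, C9, C5, C6 and C8, bridged across C8 and C9 by the ring oxygen. In both members, C8-C2 and C9-C3 form as new bonds. C8-C6, C5-C9 and C2-C3 drop to single bonds, and C6-C5 rises to a double bond. The varied group sits directly on an atom whose bonds change. On the left-hand side, its carbon C3 is one end of the double bond C2-C3. On the right-hand side, C3 is one end of the new bond C9-C3 and stands next to C2, an end of the new bond C8-C2.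

Lower means more negative or less positive, and a lower member is named only where the two differ by more than 1.0 kcal/mol; one definition serves both members: right-hand side less left-hand side, taken between the separate, relaxed molecules of the two sides; the level B3LYP-D3(BJ)/def2-SVP and the gas phase are common to the four reaction energies; neither kind of energy has structures of its own: structures and harmonic frequencies are those of B3LYP-D3(BJ)/def2-SVP; in the free energies the temperature is 298.15 K and each molecule is an ideal gas at 1 atm; both reactions join two molecules into one; the entropy lost with the free motion of two molecules enters only the free energy, with a plus sign.

Taken in electronic energy, the reaction energy is -9.0 kcal/mol in the ethyl member's case and -14.6 kcal/mol in the trifluoromethyl member's: the trifluoromethyl member is lower in reaction energy by 5.6 kcal/mol.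

In free energy the reaction energy of the ethyl member is 7.9 kcal/mol and that of the trifluoromethyl member 2.8 kcal/mol; the difference comes to 5.1 kcal/mol, and the lower value belongs to the trifluoromethyl member.

Run the trifluoromethyl member's reaction forwards and the ethyl member's backwards, on paper: the energy of that exchange is the trifluoromethyl member's reaction energy less the ethyl member's.

From electronic energy to free energy, +16.9 kcal/mol is the shift of the ethyl member's reaction energy and +17.4 kcal/mol that of the trifluoromethyl member's: the difference goes from -5.6 kcal/mol to -5.1 kcal/mol, a change of 0.5 kcal/mol.

For this class the count runs over 3,577 pairs, which draw on 3,821 reactions: one reaction energy shifts by 18.9 kcal/mol and a pair's difference by 0.4 kcal/mol (median sizes); in eight pairs out of ten the difference changes by 0.8 kcal/mol at most; a lower member can be named in electronic energy in 2,301 pairs: in free energy the same member is lower in 2,071, the other in none, and the call is too close in 230; this pair was itself counted.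

If the pair is a new one of this class, the difference in electronic energy serves as the estimate in free energy, to within 0.8 kcal/mol eight times out of ten; in 2,071 of the 2,301 ranked pairs the lower member stays the same; single reaction energies are shifted at least twice as much, 18.9 kcal/mol against 0.4 kcal/mol in the median; the 0.8 kcal/mol reflects how the differences scatter, not how accurate the harmonic treatment is.

The rule, applied to this pair, misses by 0.5 kcal/mol, within the 0.8 kcal/mol allowed; and the trifluoromethyl member keeps the lower reaction energy from electronic energy to free energy.

How often such an estimate holds was counted on some computed cases of the class; for further cases it may hold less often.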